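Which groups sit on or next to the reacting atoms in `C[c:4]1[cH:3][cH:5]c(=O)o[cH:7]1.CN(C)C(=O)[C:9]#[CH:6]>>CN(C)C(=O)[C:9]1=[CH:6][C@@H:5]2C(=O)O[C@H:7]1[C:4](C)=[CH:3]2`?

The step drawn here, read from left to right, is a Diels-Alder reaction of a 2-pyrone with an alkyne.

The pyrone `C[c:4]1[cH:3][cH:5]c(=O)o[cH:7]1` is a ring of six atoms, a cyclic ester with one methyl group. C7 is bonded to the ring oxygen and bears one hydrogen. C5 is bonded to the carbonyl carbon of the ester and also bears one hydrogen. The methyl group stands on C4, the neighbour of C7. The alkyne `[CH:6]#[C:9]C(=O)N(C)C` has a dimethylamide group on C9, attached through its carbonyl carbon, and one hydrogen on C6, its terminal carbon.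

Which bonds are new on the product side? C5-C6 and C7-C9 form: two new carbon-carbon bonds. Each joins one pyrone atom to one alkyne atom, C5 to the hydrogen-bearing end and C7 to the amide-bearing end.

Which bonds are gone? No pair of atoms bonded on the left is parted on the right. Written with localised double bonds, the pyrone has double bonds at C5-C3 and C4-C7 and a single bond at C3-C4. C5-C3 drops to a single bond, C4-C7 drops to a single bond, and C3-C4 rises to a double bond. C6-C9, a triple bond in the alkyne, is a double bond in the product.

What is the product? `C[C:4]1=[CH:3][C@@H:5]2[CH:6]=[C:9](C(=O)N(C)C)[C@H:7]1OC2=O` is one bridged molecule with C5 and C7 as its bridgeheads, each bearing one hydrogen and drawn with a defined configuration. Three bridges of two atoms link them: C3 and C4, C6 and C9, and the ester carbonyl carbon with the ring oxygen.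

Reaction energies are differences between the separate, relaxed molecules of the two sides; one set of geometries, optimised at B3LYP-D3(BJ)/def2-SVP, serves both levels; the energies are electronic, in the gas phase. This step's reaction energy reads -42.1 kcal/mol at B3LYP-D3(BJ)/def2-SVP and -35.1 kcal/mol at B3LYP-D3(BJ)/def2-TZVP: the reaction energy shifts by +7.0 kcal/mol. Within the class, over 389 counted steps, the same change of level shifts the reaction energy by +7.0 kcal/mol in the median, by +6.3 kcal/mol to +8.0 kcal/mol in eight of ten; among those counted, this step lies inside that span. On a further step of the class, the estimate of the reaction energy at B3LYP-D3(BJ)/def2-TZVP is the value at B3LYP-D3(BJ)/def2-SVP plus 7.0 kcal/mol, allowing 1.0 kcal/mol, that span's farthest reach from its median; that margin is on the change of level alone. On this step -42.1 kcal/mol plus 7.0 kcal/mol gives -35.1 kcal/mol, which is the value computed at B3LYP-D3(BJ)/def2-TZVP to the tenth. With the geometries unchanged, a better level, ωB97M-V/def2-TZVP, gives this step a reaction energy of -44.1 kcal/mol.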